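`C[C:10]1=[CH:5][C@@H:4]2[C:2](=O)[O:1][C@H:3]1[C:8](C(F)(F)F)=[C:6]2C`

A trifluoromethyl group stands on C8, methyl groups stand on C6 and C10, and a hydrogen stands on C5, all on atoms next to the bridgeheads C3 and C4 of the reactant in `C[C:10]1=[CH:5][C@@H:4]2[C:2](=O)[O:1][C@H:3]1[C:8](C(F)(F)F)=[C:6]2C>>C[c:10]1[cH:5][cH:4][c:6](C)[c:8](C(F)(F)F)[cH:3]1.O=[C:2]=[O:1]`. As drawn, from left to right, this step is a retro-Diels-Alder loss of carbon dioxide from the bicyclic adduct of a 2-pyrone and an alkyne. Three bridges of two atoms each join C3 and C4 in the reactant. One bridge is the C5-C10 double bond, with C10 bonded to C3 and C5 bonded to C4. A second bridge is the C6-C8 double bond, with C8 bonded to C3 and C6 bonded to C4. The third bridge is the lactone unit: C3 bears the ring oxygen O1, O1 is bonded to the carbonyl carbon C2, and C2 is bonded to C4. Each bridgehead also bears one hydrogen. The six carbon atoms of the two alkene bridges and the two bridgeheads make up a six-membered ring as drawn, and every atom is neutral. Two bonds break, C4-C2 and C3-O1, and these are the two bonds that hold the lactone bridge to the bridgeheads. No bond forms between atoms that were unconnected in the reactant. O1-C2 rises to a double bond, and C2 leaves with its carbonyl oxygen and O1 as carbon dioxide. In the carbocycle, C4-C5, C4-C6, C10-C3 and C3-C8, single as drawn, gain double-bond character, while C5-C10 and C6-C8, double as drawn, give up double-bond character. What is new in the product is the benzene ring, in which C3 and C4 each bear one hydrogen as their sole substituent and are stereocentres no longer. In this class one molecule passes through the saddle point; level, geometries and harmonic frequencies: B3LYP-D3(BJ)/def2-SVP; an ideal gas, 298.15 K, 1 atm; barriers count from the reactant at its lowest located minimum. A Gibbs free energy of activation adds to the electronic barrier the changes in zero-point energy, thermal enthalpy and, times minus the temperature, entropy. 16.3 kcal/mol in electronic energy, 13.9 kcal/mol in free energy: a correction of -2.4 kcal/mol. One molecule keeps its translation and nearly all its rotation: the entropy term alone comes to -0.6 kcal/mol. 163 reactions counted for the class: a median correction of -1.9 kcal/mol, four in five between -2.2 kcal/mol and -1.5 kcal/mol; here it lies under that range. Taking 1.9 kcal/mol off the electronic barrier of each of these reactions gave the one in free energy to within 0.4 kcal/mol in at least four cases in five: the margin to keep. Here: 16.3 kcal/mol less 1.9 kcal/mol leaves 14.4 kcal/mol, against 13.9 kcal/mol computed: 0.5 kcal/mol apart, outside the margin.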